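`[CH2:9]=[N+:8]=[N-:2].COC(=O)[C:7]1=[CH:3]C(=O)C=CC1=O`

What has to be known before anything can be said about this reaction? To begin, which atoms take part. They are five, and at the transition state they form a ring of five atoms: C9, N8 and N2 from `[CH2:9]=[N+:8]=[N-:2]`, and C7 and C3 from `COC(=O)[C:7]1=[CH:3]C(=O)C=CC1=O`. The three-atom partner is a chain, with a methylene end at C9, a middle nitrogen N8 that carries the formal positive charge, and a terminal nitrogen N2 that carries the formal negative charge. In the ring partner, C7 and C3 are joined by a double bond; C7 bears the methyl ester group, C3 bears one hydrogen, and each of them stands next to a ring carbonyl group.

Next, what must change to reach `COC(=O)[C@@:7]12C(=O)C=CC(=O)[C@@H:3]1[N:2]=[N:8][CH2:9]2`? Two bonds form: C9-C7 is a new bond, and N2-C3 is a new bond. C9-N8 drops to a single bond, and C7-C3 drops to a single bond. The product has a new five-membered ring fused to the six-membered one along the bond between C7 and C3.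

The drawing leaves open what a sceptic wants to know. How high is the climb? Where on the path does the top lie? Is there one stage or are there several? And where does each of the two new bonds stand at a given point?

None of these can be weighed until the conventions are fixed. On the energies, energies are given in electronic energy at B3LYP-D3(BJ)/def2-SVP in the gas phase, unless something else is named, and a barrier is counted from the complex of the two partners. On the electronic measures, the bond orders are of Wiberg's kind, in the IAO basis and the charges are IAO charges.

Start near the reactant end and look at the two gaps, from C9 to C7 and from N2 to C3. In the calculation, at 3% of the stretch of the path in which the bonds change the electronic energy at B3LYP-D3(BJ)/def2-SVP in the gas phase is 5.1 kcal/mol above the complex of the two partners, with C9-C7 at 2.70 Å (bond order 0.07), N2-C3 at 2.68 Å (0.06).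

The next thing to ask is where the summit stands. According to the computed path, the transition state lies at 44% of the stretch of the path in which the bonds change, and judged by how far the bond changes have come, the transition state is early. Is there any resting place on the way? Here the path has a single stage.

What do the two gaps look like at the summit itself? There, at 44% of the stretch of the path in which the bonds change the electronic energy at B3LYP-D3(BJ)/def2-SVP in the gas phase is 13.0 kcal/mol above the complex of the two partners, with C9-C7 at 2.14 Å (bond order 0.39), N2-C3 at 2.31 Å (0.28).

How can the progress of each new bond be pinned down separately? One marker is available for each. For the carbon-carbon bond, C9-C7 reaches half of its change at 50% of the stretch of the path in which the bonds change. For the nitrogen-carbon bond, N2-C3 reaches half of its change at 61% of that stretch.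

Now move past the summit toward the product side and look at the same two distances again, and at the sign of the energy. On that side, at 76% of the stretch of the path in which the bonds change the electronic energy at B3LYP-D3(BJ)/def2-SVP in the gas phase is 1.7 kcal/mol below the complex of the two partners, with C9-C7 at 1.66 Å (bond order 0.86), N2-C3 at 1.98 Å (0.63).

That leaves the height of the climb, and the sceptic's standing worry about whether one method alone can be trusted with it. The geometry's own method yields a barrier in electronic energy above the complex of the two partners at B3LYP-D3(BJ)/def2-SVP in the gas phase that comes to 13.0 kcal/mol. A second energy evaluation on the same geometries returns a barrier in electronic energy above the complex of the two partners at ωB97M-V/def2-TZVP//B3LYP-D3(BJ)/def2-SVP in the gas phase that comes to 12.8 kcal/mol.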